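`CC/[N:5]=[C:6](\C)[N:2](C1CC1)[C:8](C)=O`

C8-N5 has to be made and C8-N2 has to be broken in this step: `CC/[N:5]=[C:6](\C)[N:2](C1CC1)[C:8](C)=O>>CC[N:5](/[C:6](C)=[N:2]/C1CC1)[C:8](C)=O`. As drawn, from left to right, this step is a 1,3-shift of an acyl group between the two nitrogens of an amidine. The reactant is an open-chain amidine with an acetyl group on one nitrogen. The amidine carbon, C6, bears a methyl group and stands between N2 and N5. N2 is singly bonded to C6 and carries a cyclopropyl group as well as the acetyl carbon C8. N5 is doubly bonded to C6 and carries an ethyl group. C8 is a carbonyl carbon that bears a methyl group and its oxygen. In this step C8-N5 forms and C8-N2 breaks. N2-C6 rises to a double bond, and C6-N5 drops to a single bond. In the product, N5 bears the ethyl group and the acetyl group, and N2 bears the cyclopropyl group beside its new double bond to C6. In this class one molecule passes through the saddle point; level, geometries and harmonic frequencies: B3LYP-D3(BJ)/def2-SVP, gas phase; both barriers count from the reactant at its lowest located minimum. Vibrations keep half a quantum each even at absolute zero: the zero-point energy; its change on the way to the saddle point goes into the barrier. For this step the calculation gives 29.9 kcal/mol in electronic energy and 28.5 kcal/mol with zero-point energy: its correction is -1.4 kcal/mol. In the 78 steps counted for this class the median correction is -1.8 kcal/mol, four in five from -2.1 kcal/mol to -1.4 kcal/mol; this step's correction lies at the upper end of that range. An estimate for a further step of the class: its electronic barrier with 1.8 kcal/mol taken off, give or take 0.4 kcal/mol; at least four counted steps in five bear that out. The rule's answer for this step is 28.1 kcal/mol, the calculated barrier 28.5 kcal/mol; they part by 0.4 kcal/mol: inside the margin.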